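Start with what is drawn. The reactant `C[CH:2]([CH3:9])[N:5](N)[N:1]=O` is a hydrazine nitrogen, N5, carrying three things: an amino group, a nitroso group attached through N1, and an isopropyl group attached through C2. C2 holds one hydrogen and two methyl groups, and one of these methyls is C9. With labels the molecule is `C[CH:2]([N:5](N)[N:1]=O)[CH3:9]`. The products are `C/C=N/N` and `CN=O`, so the molecule splits into two fragments.

Comparing the two sides gives the list of changes. The methyl carbon leaves the isopropyl carbon, so C2-C9 breaks. The nitroso group leaves the hydrazine nitrogen, so N5-N1 breaks. The methyl and the nitroso nitrogen join, so C9-N1 forms. Between the carbon and nitrogen left over, C2-N5 rises to a double bond. The four reacting atoms C2, C9, N1 and N5 form a ring of four atoms at the transition state.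

That leaves several open questions. How high is the climb for a methyl shift of this kind? Where along the path does the top sit? How does the making of C9-N1 stand relative to the parting of N5-N1?

Two conventions are needed to read what comes next. On the bonds, bond orders are Wiberg bond orders in the IAO basis and charges are IAO charges. On the energies, the level is B3LYP-D3(BJ)/def2-SVP in the gas phase and the energies are given in electronic energy, unless something else is named; a barrier is counted from the minimum at the reactant end of the path.

Now walk along the path toward the top and look at the methyl carbon, which has one partner to leave and another to reach, and at the nitrogen-nitrogen link beside it. The computed path shows that at 60% of the stretch of the path in which the bonds change the electronic energy at B3LYP-D3(BJ)/def2-SVP in the gas phase is 75.5 kcal/mol above the minimum at the reactant end of the path, with C9-N1 at 2.20 Å (bond order 0.41), C2-C9 at 2.23 Å (0.36), N5-N1 at 2.04 Å (0.36). This point is the saddle point itself, as the transition state lies at 60% of the stretch of the path in which the bonds change.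

The height of that point is the cost of the step, and the optimised structures yield a 75.5 kcal/mol barrier in electronic energy above the minimum at the reactant end of the path at B3LYP-D3(BJ)/def2-SVP in the gas phase. Energies taken again on the same geometries with the second method come to an 81.2 kcal/mol barrier in electronic energy above the minimum at the reactant end of the path at ωB97M-V/def2-TZVP//B3LYP-D3(BJ)/def2-SVP in the gas phase.

What about the sequence of the nitroso group's two bonds, the old one to N5 and the new one to C9? On that, along the path C9-N1 lags behind N5-N1.

The last thing to inspect is the product end of the stretch, where the question is how the methyl carbon sits on N1 and how much contact remains between the two fragments. There, at 99% of the stretch of the path in which the bonds change the electronic energy at B3LYP-D3(BJ)/def2-SVP in the gas phase is 43.7 kcal/mol above the minimum at the reactant end of the path, with C9-N1 at 1.65 Å (bond order 0.91), C2-C9 at 2.66 Å (0.01), N5-N1 at 2.37 Å (0.06).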